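The forecaster pictured a cyclic array of six atoms on seeing `FC(F)[C:6](=[CH2:5])[CH2:8][S:4][C:1]#[N:2]>>FC(F)[C:6]([CH2:5][N:2]=[C:1]=[S:4])=[CH2:8]`. As drawn, from left to right, this step is a [3,3]-sigmatropic rearrangement of an allylic cyanate or thiocyanate to an isocyanate or isothiocyanate. In `[CH2:5]=[C:6]([CH2:8][S:4][C:1]#[N:2])C(F)F`, S4 is bonded to the methylene carbon C8 and to the cyano carbon C1, and C1 carries N2 by a triple bond. C6 bears the difluoromethyl group and a double bond to the terminal carbon C5. In `[CH2:8]=[C:6]([CH2:5][N:2]=[C:1]=[S:4])C(F)F`, N2 is bonded to C5, C1 stands between N2 and S4 with a double bond to each, and the alkene double bond lies between C6 and C8. S4-C8 breaks and N2-C5 forms. C6-C5 drops to a single bond, and C8-C6 rises to a double bond.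

The forecaster pictured S4-C8 loosening while N2 reached for C5 within one cyclic motion. It reasoned that the cumulated nitrogen-carbon-sulfur unit of the isothiocyanate should be more stable than the thiocyanate, which should ease the step. The forecaster argued that N2 would be a weakly nucleophilic atom approaching an unactivated alkene carbon and that S4-C8 would need stretching at some cost. The forecaster expected the difluoromethyl group on C6 to make the alkene slightly less willing to donate into the forming bond and so to nudge the barrier upward. The forecaster reasoned from the gain and these costs to a figure for the barrier. The forecaster reasoned that bonds to the large sulfur atom should be long and soft, so that S4-C8 should stretch further than N2-C5; the smaller nitrogen should keep the forming bond tighter. The forecaster concluded that both bonds would stand at a like distance between their bonded and unbonded states and that the transition state would be central.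

Now to the computed path. The path runs in one stage, with a single imaginary frequency of 292i cm-1 at its saddle point. Here the level is ωB97M-V/def2-TZVP//B3LYP-D3(BJ)/def2-SVP in the gas phase, energies are told in free energy (harmonic, 1 atm) and a barrier is measured from the minimum at the reactant end of the path, save where something else is named. How high is the step? The computed path carries a 27.3 kcal/mol barrier above the minimum at the reactant end of the path, in free energy (harmonic, 1 atm) at ωB97M-V/def2-TZVP//B3LYP-D3(BJ)/def2-SVP in the gas phase. The blind forecast of 26.0 kcal/mol for the barrier in free energy (harmonic, 1 atm) above the minimum at the reactant end of the path at ωB97M-V/def2-TZVP//B3LYP-D3(BJ)/def2-SVP in the gas phase lies 1.3 kcal/mol under the calculated value and counts as a hit. The balance of the step is a reaction energy that comes to -2.7 kcal/mol between the minima at the two ends of the path, in free energy (harmonic, 1 atm) at ωB97M-V/def2-TZVP//B3LYP-D3(BJ)/def2-SVP in the gas phase.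

The geometry comes next, beginning on the sulfur side. The reactant geometry has S4-C8 at 1.87 Å at the reactant end of the path, and the optimised saddle point has S4-C8 at 2.55 Å at the transition state. The forecast of 2.50 Å for S4-C8 is 0.05 Å shorter than the calculated value and counts as a hit. On the nitrogen side, the product geometry has N2-C5 at 1.43 Å at the product end of the path, and the saddle point has N2-C5 at 2.12 Å at the transition state. The forecast of 2.20 Å for N2-C5 is 0.08 Å longer than the calculated value and counts as a hit.

What happens to the electrons along the ring? Bond orders are Wiberg bond orders in the IAO basis and charges are IAO charges, at B3LYP-D3(BJ)/def2-SVP. The thiocyanate unit shows C1-S4 with a bond order of 1.51 at the transition state, next to N2-C1 with a bond order of 2.41. The three-carbon chain shows C8-C6 with a bond order of 1.48, next to C6-C5 with a bond order of 1.42. On sulfur the charge runs from a charge of 0.23 e on S4 at the reactant end of the path to a charge of 0.02 e on S4 at the transition state. The nitrogen end goes from a charge of -0.22 e on N2 at the reactant end of the path to a charge of -0.29 e on N2 at the transition state. The carbon that lets go of sulfur runs from a charge of -0.30 e on C8 at the reactant end of the path to a charge of -0.21 e on C8 at the transition state. The carbon that receives nitrogen goes from a charge of -0.25 e on C5 at the reactant end of the path to a charge of -0.14 e on C5 at the transition state.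

How far has each of the two reacting bonds travelled at the saddle point? The structure there has N2-C5 with a bond order of 0.32 and S4-C8 with a bond order of 0.35. N2-C5 has covered 32% of the way to its product bond order, while S4-C8 has covered 63% of the way to its product bond order. S4-C8 is further along than N2-C5 at the transition state, and the computed path gives a synchronicity of 0.68 at the transition state. As for the motion across the saddle point, N2-C5 makes up 69% of the stretching of the two forming and breaking bonds in the imaginary mode, while S4-C8 makes up 31% of the stretching of the two forming and breaking bonds in the imaginary mode. On average the two forming and breaking bonds stand at 47% of their change in bond order at the transition state. The blind forecast that the transition state would be central holds: the transition state is central.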